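The forecaster could see the two drawn molecules, the list of bonds that change, and the level and medium asked for. It could see no length, no energy and no bond order from the calculation.

What do the structures say? Partner A is `[O-:6][N+:5]#[C:2]C1CC1`, which bears C2, N5 and O6, and partner B is `CO/[CH:8]=[CH:9]/C=O`, which bears C8 and C9. C2 carries a cyclopropyl ring, C8 a methoxy group and C9 an aldehyde group. C2-C9 forms and O6-C8 forms, so the product holds a new ring of five atoms, made of C2, N5, O6, C8 and C9.

How did the reasoning toward the geometry run? The forecaster reasoned that the methoxy group on C8 would push electron density toward C9. It thought that C2 would be the electrophilic end of partner A and O6 the nucleophilic end. The pairing of C9 with C2 was expected to be the strongest frontier interaction, so the forecaster expected C2-C9 to be the shorter of the two contacts. The forecaster argued that the positive character of C8 would be damped by its methoxy group, and that O6-C8 should therefore stay long.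

How did it arrive at a barrier and at the place of the saddle point? The forecaster assumed that the cyclopropyl group would act as a mild donor and would help the pairing with partner B. It reasoned that additions of this kind should cost little, and that the push and pull on the alkene should ease this one. With both contacts still long, the forecaster expected an early transition state.

Now the carbon-carbon contact. The optimised saddle point, where the reacting atoms form a ring of five, has a C2-C9 distance of 2.18 Å at the transition state. The forecast of 2.18 Å for C2-C9 came out exactly right, which counts as a hit.

The oxygen-carbon contact comes next. In the same structure there is an O6-C8 distance of 2.27 Å. On this length, the forecast of 2.50 Å for O6-C8 came out 0.23 Å too long.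

How far have the bonds come? A word on definitions: the charges are IAO charges and the bond orders are of Wiberg's kind, in the IAO basis, at B3LYP-D3(BJ)/def2-SVP. By that measure C2-C9 stands at 30% of its change in bond order at the transition state, and O6-C8 stands at 24% of its change in bond order. Regarding the place of the saddle point on the path, the blind forecast that the transition state would be early holds: the transition state is early.

What remains is the height of the climb. For the energies, the level is ωB97X-D/def2-TZVP//B3LYP-D3(BJ)/def2-SVP in the gas phase and the energies are given in electronic energy with zero-point energy, unless something else is named; a barrier is counted from the complex of the two partners. The calculation yields an 18.4 kcal/mol barrier in electronic energy with zero-point energy above the complex of the two partners at ωB97X-D/def2-TZVP//B3LYP-D3(BJ)/def2-SVP in the gas phase. The blind forecast of 12.5 kcal/mol for the barrier in electronic energy with zero-point energy above the complex of the two partners at ωB97X-D/def2-TZVP//B3LYP-D3(BJ)/def2-SVP in the gas phase came out 5.9 kcal/mol too low.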